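`COc1ccc([C:6](=[O:8])[SiH3:9])cc1`

The bond to make is Si9-O8 and the bond to break is Si9-C6, in `COc1ccc([C:6](=[O:8])[SiH3:9])cc1>>COc1ccc([C:6][O:8][SiH3:9])cc1`. As drawn, from left to right, this step is a 1,2-shift of silicon from carbon to oxygen in an acylsilane. The reactant is a benzene ring with two groups para to each other: a methoxy group on one side and the carbonyl carbon C6 on the other. C6 has three partners as drawn: a ring carbon, O8 through a double bond, and Si9. Si9 is a silicon atom with three hydrogens, and its fourth bond goes to C6. O8 has no other partner in the reactant. On the product side, Si9 has left C6 and passes to O8, and Si9-O8 is the new bond. C6-O8 drops to a single bond. O8 now stands between C6 and Si9. C6 has two bonds drawn in the product, one to the ring and one to O8, and it carries no hydrogen. C6 is a carbene carbon. Neither structure has a formal charge on any atom. Every barrier is taken from the reactant at its lowest located minimum; every structure stays as optimised in the gas phase; a solvent model changes the energy alone; barriers are told in electronic energy, at B3LYP-D3(BJ)/def2-SVP. The barrier of this step is 33.9 kcal/mol in the gas phase, 34.4 kcal/mol in a conductor-like polarizable continuum model of acetonitrile; the shift with the change of medium is +0.5 kcal/mol. Among the steps counted for the class, 105 in all, the shift of the barrier has +1.0 kcal/mol as its median and +0.2 kcal/mol to +1.7 kcal/mol as the span of eight in ten; this step belongs to those counted and lies within that span. With a further step of the class in view, the barrier in the conductor-like model of acetonitrile is estimated as the one in the gas phase plus 1.0 kcal/mol; that estimate has a margin of 0.8 kcal/mol, the span's greatest distance from the median; the margin is as wide as the shift scatters in the class and says nothing of a model's accuracy; at 0.8 kcal/mol the margin is over half of the median's 1.0 kcal/mol: the rule says which way the barrier shifts rather than how far. For the step at hand, 33.9 kcal/mol plus 1.0 kcal/mol gives 34.9 kcal/mol, while the conductor-like model of acetonitrile gives 34.4 kcal/mol, a distance of 0.5 kcal/mol, inside the margin; the barrier in the gas phase, left as it is, lies just as far from the value computed in the conductor-like model of acetonitrile, 0.5 kcal/mol.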